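The reactant `[H]/N=[C:3](\[O:9][C:2](=C)C)[NH2:1]` is built around the carbon C3, which carries three heteroatoms: the amino nitrogen N1, an imino nitrogen with one hydrogen, and the oxygen O9. O9 in turn is bonded to C2, a vinylic carbon that also bears a methyl group and a terminal methylene group. The products are `C=[C:2](C)[NH2:1]` and `N=[C:3]=[O:9]`. Setting the two sides next to each other gives the list of changes. The bond C2-N1 forms. The bond C2-O9 breaks, and the bond C3-N1 breaks as well. The bond C3-O9, drawn single in the reactant, rises to a double bond in the product that keeps C3. The amino group is thus exchanged for oxygen at C2, and the four atoms N1, C3, O9 and C2 make up a ring of four atoms at the transition state.

What would one anticipate from the structures alone? The forecaster reasoned that a four-membered cyclic arrangement should be costly. It thought that the lone pairs on N1 and O9 would ease the exchange. The forecaster reasoned that delocalisation over N1, C3 and the imino nitrogen would stabilise the reactant, and that part of it would have to be given up at the saddle point. From these points together it expected its height for the barrier. For the geometry, the forecaster argued that the carbon-oxygen bond at C2 should be strongly stretched, since it pictured O9 drawing in toward C3 and C2 turning electrophilic. The forecaster thought that the bond from C3 to the amino nitrogen would keep partial double-bond character, and that it should therefore be lengthened only moderately. Of the two breaking bonds it expected the one at C2 to be the further along.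

The question of geometry comes next. The calculation gives, for the ring, 1.85 Å for C2-N1 and 1.83 Å for C2-O9 and 1.47 Å for C3-N1 at the transition state. For the breaking bond at the vinylic carbon, the forecast of 2.00 Å for C2-O9 came out 0.17 Å too long. For the breaking bond at the central carbon, the forecast of 1.72 Å for C3-N1 came out 0.25 Å too long.

Distances alone do not say how much of each bond remains, and for that a convention is needed: by bond order is meant the Wiberg bond order in the IAO basis, by charge the IAO charge, at B3LYP-D3(BJ)/def2-SVP on the data set's geometries. On how much each has changed: C2-O9 has made 51% of its change in bond order at the transition state, and C3-N1 has made 23% of its change in bond order. The new bond can be placed beside them: C2-N1 has made 45% of its change in bond order. On the comparison of the two breaking bonds: the blind forecast that C2-O9 would be further along than C3-N1 at the transition state holds: at the transition state, C3-N1 is less advanced than C2-O9. The calculation also gives a C3-O9 bond order of 1.24 at the transition state, which speaks to the bond that is drawn double in the product. As to where the saddle point stands between the two sides, the saddle point is central, and the calculation gives a synchronicity of 0.79 at the transition state.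

Where does the charge sit in the ring? The calculation puts a charge of -0.46 e on O9 at the transition state and a charge of 0.26 e on C2.

Only now the energies, with their convention: unless something else is named, an energy here is an electronic energy at B3LYP-D3/TZVP in the gas phase, and a barrier is counted from the reactant as the data set optimised it on its own. The energies are the RGD1 data set's own, at B3LYP-D3/TZVP; the set assigned the saddle point to this reaction with a trained classifier and reports no path followed from it at a DFT level; bond orders and charges are ours, at B3LYP-D3(BJ)/def2-SVP on the data set's geometries. The calculation gives a barrier of 56.4 kcal/mol in electronic energy at B3LYP-D3/TZVP in the gas phase (above the reactant as the data set optimised it on its own). On the height of the barrier: the blind forecast of 40.0 kcal/mol for the barrier in electronic energy at B3LYP-D3/TZVP in the gas phase (above the reactant as the data set optimised it on its own) came out 16.4 kcal/mol too low. For the comparison of the two sides the calculation gives a reaction energy of -4.5 kcal/mol in electronic energy at B3LYP-D3/TZVP in the gas phase (between the molecules of the two sides, each as the data set optimised it on its own). For the back reaction, in which the amine and the second product combine, the calculation gives a 60.9 kcal/mol reverse barrier in electronic energy at B3LYP-D3/TZVP in the gas phase (above the separate products, each as the data set optimised it on its own).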